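`[CoH:1]<-1(<-[C-]#[O+])(<-[C-:2]#[O+])(<-[CH:3](Cc2[n+](c3c([n+](c2C(OC)=O)[O-])cc(c(c3)C)C)[O-])=[CH2:5]1)<-[P:6](C)(c1ccccc1)C`

Look first at the organic partner: a quinoxaline dioxide with a methyl ester on its pyrazine ring, two methyl groups on its benzene ring and an allyl arm, whose terminal alkene C3-C5 sits side-on on cobalt Co1. Here is the step, from this alkene hydride complex to the cobalt alkyl:

`[CoH:1]<-1(<-[C-]#[O+])(<-[C-:2]#[O+])(<-[CH:3](Cc2[n+](c3c([n+](c2C(OC)=O)[O-])cc(c(c3)C)C)[O-])=[CH2:5]1)<-[P:6](C)(c1ccccc1)C>>[Co:1](<-[C-]#[O+])(<-[P:6](C)(c1ccccc1)C)(<-[C-:2]#[O+])[C@@H:3]([CH3:5])Cc1c([n+]([O-])c2c(cc(C)c(C)c2)[n+]1[O-])C(OC)=O`

What else sits on the metal? In the starting complex Co1 carries dimethylphenylphosphine and two carbon monoxide ligands, beside the hydride H1. And what does the step do? As drawn, the step is an insertion of an alkene into a cobalt-hydrogen bond that gives the branched alkyl. Which atoms are involved? C5-H1 forms, and Co1-H1 and Co1-C5 pass into an agostic contact. The origin of the geometries and energies is a neural network potential, OrbMol v2; OrbMol v2 imitates ωB97M-V/def2-TZVPD, and a small network taught at this level on like steps corrected energies and geometries alike. All three points were treated as singlets.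

The forecaster had the structures, the type of step, the method and a remark on the start, but no number. The forecaster reasoned that the metal began with a filled electron count and that insertion left an alkyl short of electrons, with only a weak hold from a neighbouring carbon-hydrogen bond or a nearby oxygen to make up for it. It judged that the carbon monoxides made the hydride fairly mobile, while the donating phosphine tightened the metal's grip on the alkene and added a modest cost. It reasoned that the misaligned alkene had to turn until C5 came near H1, and that the saddle point also paid for partial loss of the alkene's bonding. It expected delivery of hydrogen to the terminal carbon C5 to be electronically easy, though the metal then landed on the crowded C3, which bears the heterocyclic arm, and crowding against the phosphine added a little. It judged that the bonds made and lost nearly offset each other, leaving a slightly uphill step that an agostic contact kept from getting worse. It expected a roughly central to slightly early saddle point, with the metal-hydrogen bond mildly stretched and the forming carbon-hydrogen bond still long.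

What did the calculation find? Barriers count from the first minimum, as gas-phase electronic energy. The step has to clear a 13.0 kcal/mol barrier. The path started from a single starting conformer. The guess for the barrier, 12.0 kcal/mol, lay 1.0 kcal/mol too low. The end lies 2.3 kcal/mol above the start, and the guess of 2.0 kcal/mol for the end minus the start was 0.3 kcal/mol too low. Zero-point energy is not part of the electronic energies, and a hydrogen moves in this step.

How does the hydrogen travel? In the reactant form Co1-H1 is 1.47 Å, at the saddle point 1.48 Å, in the product form 1.74 Å. The guess of 1.54 Å for Co1-H1 at the saddle lay 0.06 Å too long. C5-H1 moves from 1.65 Å at the saddle point to 1.17 Å in the product form. For C5-H1 at the saddle point the guess stood at 1.70 Å, 0.05 Å too long. What about the alkene on its way? At the start the alkene lies across the line from Co1 to H1, and at the saddle point it is still partly turned. C3-C5 stands at 1.41 Å at the transition state, against 1.40 Å in the reactant form and 1.50 Å in the product form. The angle C3-Co1-H1 measures 85° in the transition state. And how does the metal keep hold of the carbons? At the transition state Co1-C5 comes to 2.08 Å; it is 2.06 Å in the reactant form and 2.20 Å in the product form. At the saddle point Co1-C3 is 2.04 Å, in the product form 1.95 Å. At the end H1 and C5 are held by Co1 in an agostic contact that is not drawn. Where is the phosphine meanwhile? On Co1, P6 starts beside H1, and at the end it still stands beside H1. Co1-P6 stands at 2.19 Å at the saddle point, against 2.16 Å in the reactant form and 2.21 Å in the product form. Co1-C2 comes to 1.78 Å at the saddle point, against 1.80 Å in the reactant form and 1.76 Å in the product form.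

Forms with the ligands rearranged were not computed, and no other reactive group of the molecule was tried. This is one step of the cycle, from a complex treated as already formed. The calculation did not choose which carbon ends on cobalt; the drawing set it.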